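`Clc1ccc(/[CH:6]=[S+:7]/[O-:9])cc1.c1csc([C:8]#[CH:5])c1>>Clc1ccc([C@@H:6]2[S:7][O:9][CH:5]=[C:8]2c2cccs2)cc1`

`CC(C)/[CH:6]=[S+:7]/[O-:9].c1csc([C:8]#[CH:5])c1>>CC(C)[C@@H:6]1[S:7][O:9][CH:5]=[C:8]1c1cccs1`

As drawn, from left to right, either reaction is a 1,3-dipolar cycloaddition of a sulfine (a thiocarbonyl oxide) to an alkyne.

The 4-chlorophenyl member and the isopropyl member share one alkyne, a thiophene ring carrying an ethynyl group through the ring carbon next to sulfur: C8 is the alkyne carbon bound to that ring, and C5 is the alkyne carbon that carries hydrogen. They also share the three-atom unit of the sulfine, in which C6 is double-bonded to S7 and S7 is bonded to O9, with a formal positive charge on S7 and a formal negative charge on O9. C6 carries one hydrogen. Two bonds form in either reaction: C6-C8 and O9-C5. No bond breaks as drawn. C6-S7 drops to a single bond, and C8-C5, a triple bond in the alkyne, is a double bond in the product. The one group that is changed sits directly on C6, an atom that gains a bond: the 4-chlorophenyl member has there a benzene ring with chlorine para to C6, and the isopropyl member has a CH carbon carrying two methyl groups. Each product is a neutral five-membered ring, running C6, S7, O9, C5, C8 and back to C6, with the thienyl group on C8 and the changed group on C6, which is a stereocentre drawn as one enantiomer.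

The two barriers have one kind of zero: the separated molecules; the level and the medium stay the same throughout: B3LYP-D3(BJ)/def2-SVP, in the gas phase; no structure is optimised anew for the other kind of energy: geometries and harmonic frequencies are those of B3LYP-D3(BJ)/def2-SVP; two barriers that lie 1.0 kcal/mol or less apart count as too close to call; the free energies are for 298.15 K, each molecule taken as an ideal gas at 1 atm; two freely moving molecules have become one body at the saddle point, which trades translation and rotation for vibration, and the free energy counts this trade where the electronic energy does not.

In electronic energy, the 4-chlorophenyl member has a barrier of 6.4 kcal/mol and the isopropyl member one of 9.8 kcal/mol; the 4-chlorophenyl member's is the lower by 3.4 kcal/mol.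

For the 4-chlorophenyl member the barrier in free energy is 21.1 kcal/mol, for the isopropyl member it is 22.8 kcal/mol; the gap is 1.7 kcal/mol, and the lower barrier is the 4-chlorophenyl member's.

The barriers move by +14.7 kcal/mol for the 4-chlorophenyl member and by +13.0 kcal/mol for the isopropyl member between electronic energy and free energy; taken as the isopropyl member's barrier less the 4-chlorophenyl member's, the gap is +3.4 kcal/mol in electronic energy and +1.7 kcal/mol in free energy, a move of 1.7 kcal/mol.

Across 562 counted pairs of 457 reactions in this class, the median size of a barrier's move is 13.5 kcal/mol, that of a gap's move 0.4 kcal/mol; 0.7 kcal/mol or less holds for eight of ten gaps; the order that is called in electronic energy, in 276 pairs, stands in free energy in 221, is turned round in none and is too close to call in 55; the count holds this pair too.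

As for a further pair of this class, what the gap is in electronic energy serves as the estimate in free energy, and 0.7 kcal/mol is what eight of ten keep within; the barriers themselves move at least twice as far: 13.5 kcal/mol in the median against 0.4 kcal/mol; none of these numbers says how accurate the harmonic treatment is.

Here the gap moves by 1.7 kcal/mol and so lies beyond the 0.7 kcal/mol that eight of ten keep; the 4-chlorophenyl member has the lower barrier in electronic energy and in free energy alike: the order holds.

How often such an estimate holds was counted on some computed cases of the class; for further cases it may hold less often.

Oxidised sulfur needs a larger basis than def2-SVP. Outside that comparison, on the same geometries, the more reliable ωB97M-V/def2-TZVP gives electronic barriers of 19.7 kcal/mol for the 4-chlorophenyl member and 21.9 kcal/mol for the isopropyl member. In free energy, by the same corrections as above, they become 34.4 kcal/mol for the 4-chlorophenyl member and 34.9 kcal/mol for the isopropyl member, so there the two barriers are too close to rank.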